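Start with what the drawing itself can vouch for: `CO[C@@H:9]1[CH:1]=[C:3](c2ccoc2)[C:2]1=O>>CO/[CH:9]=[CH:1]/[C:3](c1ccoc1)=[C:2]=O`. On the left stands a four-membered ring. C9 carries a methoxy group and one hydrogen. C2 is the carbonyl carbon. C3, its other ring neighbour, carries a furan ring, and C1, with one hydrogen, is double-bonded to C3. Reading across the arrow, C2-C9 breaks and the four-membered ring is gone. C1-C9 rises to a double bond, C2-C3 rises to a double bond, and C3-C1 drops to a single bond. On the right, the methoxy group stands at one end of an open chain, and C2 keeps its oxygen. The step drawn here, read from left to right, is an electrocyclic ring opening of a cyclobutenone to a vinylketene.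

The drawing stops there, and it says nothing of what the step costs. How high is the barrier? High in what kind of energy, counted from which structure, at which level, in which medium? A figure quoted bare answers none of these, so a careful reader asks for its terms before accepting it.

The terms come now: unless something else is named, barriers are counted from the reactant at its lowest located minimum and given in electronic energy, in the gas phase, at ωB97M-V/def2-TZVP//B3LYP-D3(BJ)/def2-SVP. With that settled, the calculation finds a 27.3 kcal/mol barrier in electronic energy above the reactant at its lowest located minimum at ωB97M-V/def2-TZVP//B3LYP-D3(BJ)/def2-SVP in the gas phase.

Is that one figure the barrier? The same saddle point carries other figures, and each is a correct statement of its own calculation. What happens if the geometries stay and the level changes?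

On the geometries optimised at B3LYP-D3(BJ)/def2-SVP, the saddle point's and those of the minima on both sides, the barrier in electronic energy above the reactant at its lowest located minimum in the gas phase comes to 23.1 kcal/mol at B3LYP-D3(BJ)/def2-SVP, 27.5 kcal/mol at M06-2X/6-31G(d), 26.3 kcal/mol at M06-2X/def2-TZVP, 24.7 kcal/mol at PBE0-D3(BJ)/def2-TZVP and 27.3 kcal/mol at ωB97M-V/def2-TZVP.

A list leaves the reader to do the subtraction, so the next demand is for differences: how far does each level stand from the one that made the geometries? For one comparison, set against B3LYP-D3(BJ)/def2-SVP, M06-2X/6-31G(d)//B3LYP-D3(BJ)/def2-SVP raises the barrier, counted from the reactant at its lowest located minimum, by 4.4 kcal/mol; both barriers are in electronic energy in the gas phase. For a second, set against B3LYP-D3(BJ)/def2-SVP, M06-2X/def2-TZVP//B3LYP-D3(BJ)/def2-SVP raises the barrier, counted from the reactant at its lowest located minimum, by 3.2 kcal/mol; both barriers are in electronic energy in the gas phase. For a third, set against B3LYP-D3(BJ)/def2-SVP, PBE0-D3(BJ)/def2-TZVP//B3LYP-D3(BJ)/def2-SVP raises the barrier, counted from the reactant at its lowest located minimum, by 1.6 kcal/mol; both barriers are in electronic energy in the gas phase.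

One condition remains to be tested: what does a continuum medium do to the figure? Four checks answer that. In the opening check, going from the gas phase to a conductor-like polarizable continuum model of acetonitrile at B3LYP-D3(BJ)/def2-SVP, in electronic energy, moves the barrier, counted from the reactant at its lowest located minimum, by 0.1 kcal/mol: the two values count as about the same. In the next, going from the gas phase to the SMD (solvation model based on density) continuum model of acetonitrile at B3LYP-D3(BJ)/def2-SVP, in electronic energy, moves the barrier, counted from the reactant at its lowest located minimum, by 0.1 kcal/mol: the two values count as about the same. Then, going from the gas phase to a conductor-like polarizable continuum model of toluene at B3LYP-D3(BJ)/def2-SVP, in electronic energy, moves the barrier, counted from the reactant at its lowest located minimum, by 0.1 kcal/mol: the two values count as about the same. In the closing check, going from the gas phase to the SMD (solvation model based on density) continuum model of toluene at B3LYP-D3(BJ)/def2-SVP, in electronic energy, moves the barrier, counted from the reactant at its lowest located minimum, by 0.4 kcal/mol: the two values count as about the same.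

There remains the question of where the step leads, and the structure at its end is `CO/C=C/C(=C=O)c1ccoc1`. The step has a -3.3 kcal/mol reaction energy in electronic energy between the minima at the two ends of the path at B3LYP-D3(BJ)/def2-SVP in the gas phase. The step shows a -1.1 kcal/mol reaction energy in electronic energy between the minima at the two ends of the path at ωB97M-V/def2-TZVP//B3LYP-D3(BJ)/def2-SVP in the gas phase.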